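Student: I have a nitrone and a carbonyl compound here; what does the calculation say happens between them?

Tutor: Let us start with what the drawings show, and take the atoms one at a time. In `C1CC1[N+:4](=[CH2:7])[O-:2]` a cyclopropyl group sits on N4. That nitrogen carries the formal positive charge. It is double-bonded to C7, a methylene end, and singly bonded to O2, which carries the formal negative charge. Apart from N4, C7 holds two hydrogens. In `FC(F)[C:6](C(F)(F)F)=[O:1]` the carbonyl carbon C6 bears a difluoromethyl group and a trifluoromethyl group, and O1 is the carbonyl oxygen, double-bonded to C6. All five fluorine atoms sit on the two carbons next to C6, and none sits on the nitrone.

Now put the two partners side by side: the whole reaction as drawn is `C1CC1[N+:4](=[CH2:7])[O-:2].FC(F)[C:6](C(F)(F)F)=[O:1]>>FC(F)[C@:6]1(C(F)(F)F)[O:2][N:4](C2CC2)[CH2:7][O:1]1`. As drawn, from left to right, this step is a 1,3-dipolar cycloaddition of a nitrone to a carbonyl group.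

Read the two sides against each other, atom by atom. Two bonds form, C7-O1 and O2-C6. C7-N4 drops to a single bond, and O1-C6 drops to a single bond. The new ring holds C6, O2, N4, C7 and O1. The cyclopropyl group stays on N4, and both fluorinated groups stay on C6. So each end of the sequence C7, N4, O2 meets one atom of the carbonyl group.

We need two conventions for the walk along the path. Energies are given in electronic energy at B3LYP-D3(BJ)/def2-SVP in the gas phase, unless something else is named, and a barrier is counted from the complex of the two partners. The charges are IAO charges and the bond orders are of Wiberg's kind, in the IAO basis. Along the path the bonds change in one stage.

Keep your eye on C7-O1 and on O2-C6 as we go. 49% into the stretch of the path in which the bonds change, the electronic energy at B3LYP-D3(BJ)/def2-SVP in the gas phase stands at 7.8 kcal/mol above the complex of the two partners; C7-O1 is 2.13 Å long (bond order 0.24), O2-C6 is 1.79 Å long (0.48).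

Now turn to the saddle point itself. Where does the transition state lie? The transition state lies at 60% of the stretch of the path in which the bonds change. How high does it stand? The climb to it comes out as a barrier in electronic energy above the complex of the two partners at B3LYP-D3(BJ)/def2-SVP in the gas phase that comes to 8.7 kcal/mol. Beside that stands a barrier in electronic energy above the complex of the two partners at ωB97M-V/def2-TZVP//B3LYP-D3(BJ)/def2-SVP in the gas phase that comes to 6.7 kcal/mol. How far have the bond changes come there? Judged by how far the bond changes have come at the transition state, 46% on average (under 40% early, over 60% late), the transition state is central; the per cent of the stretch says where it lies on the way, which is another measure.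

Look again at C7-O1 and O2-C6, on the other side of the saddle point. 97% into the stretch of the path in which the bonds change, the electronic energy at B3LYP-D3(BJ)/def2-SVP in the gas phase stands at 4.7 kcal/mol below the complex of the two partners; C7-O1 is 1.52 Å long (bond order 0.83), O2-C6 is 1.47 Å long (0.89). The point at 97% of that stretch is not the path's end: its energy stands 3.9 kcal/mol above the minimum at the product end of the path. The calculation gives a reaction energy of -8.6 kcal/mol in electronic energy between the minima at the two ends of the path at B3LYP-D3(BJ)/def2-SVP in the gas phase.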